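`Clc1ccccc1[C:4]1=[CH:8][CH2:1][N:6]=[N:5][CH2:9]1`

Which bonds have to be made and broken here? Find C1-N6 and C9-N5 in the reaction as drawn, and keep an eye on C1-C8, C4-C9, C8-C4 and N5-N6 as you read it: `Clc1ccccc1[C:4]1=[CH:8][CH2:1][N:6]=[N:5][CH2:9]1>>Clc1ccccc1[C:4]([CH:8]=[CH2:1])=[CH2:9].[N:6]#[N:5]`. The step drawn here, read from left to right, is a retro-Diels-Alder loss of dinitrogen from a 3,6-dihydropyridazine to a diene.

What do you have on the left? A single molecule, `Clc1ccccc1[C:4]1=[CH:8][CH2:1][N:6]=[N:5][CH2:9]1`, with a six-membered ring made of C4, C8, C1, N6, N5 and C9. Walk round that ring with me. C4 and C8 share its carbon-carbon double bond, N5 and N6 share its nitrogen-nitrogen double bond, and the two methylene carbons, C1 and C9, link these two units. C1 stands between C8 and N6; C9 stands between C4 and N5. What sits on the ring? One substituent, on C4: a benzene ring with a chlorine on the carbon next to the one bonded to C4. C8 bears one hydrogen, C1 and C9 bear two each, and N5 and N6 bear nothing beyond their ring bonds.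

What has to change? C1-N6 breaks and C9-N5 breaks, and no new pair of atoms is joined. C1-C8 rises to a double bond, C4-C9 rises to a double bond, and C8-C4 drops to a single bond. N5-N6 rises to a triple bond, in dinitrogen, `N#N`. What is new in the other product, `[CH2:1]=[CH:8][C:4](=[CH2:9])c1ccccc1Cl`, is an open chain: C1 and C9 are now methylene ends of two double bonds, and C4 joins those double bonds and carries the chlorinated benzene ring.

Gas phase, electronic energies, barriers from the reactant at its lowest located minimum; the geometries come from B3LYP-D3(BJ)/def2-SVP. This step's barrier is 11.1 kcal/mol at B3LYP-D3(BJ)/def2-SVP and 9.3 kcal/mol at B3LYP-D3(BJ)/def2-TZVP: it moves by -1.8 kcal/mol. The class's own record, 326 steps computed alike: a median move of -1.7 kcal/mol, eight of ten from -2.0 kcal/mol to -1.2 kcal/mol: this step lies inside that span. The barrier at B3LYP-D3(BJ)/def2-SVP with the class's median added came within 0.5 kcal/mol of the barrier at B3LYP-D3(BJ)/def2-TZVP in eight of ten or more of these steps: allow for as much on a next step of the class. This step's own sum, 9.4 kcal/mol, misses its barrier at B3LYP-D3(BJ)/def2-TZVP by 0.1 kcal/mol: within the allowance.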